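Start with the groups on the reacting atoms, as you can read them off the drawing: `c1cc(/[N:1]=[CH:4]/[C:9]2=[C:5]([CH3:3])CCC2)ccn1>>c1cc([NH:1]/[CH:4]=[C:9]2/CCC[C:5]2=[CH2:3])ccn1`. As drawn, from left to right, this step is a [1,5] sigmatropic shift of hydrogen from a methyl group, cis to the imine carbon and facing the lone pair of nitrogen, to the nitrogen of a 1-azadiene, giving a dienamine. What does the reactant hold? A five-membered carbon ring carries its one ring double bond between C5 and C9. C5 bears the methyl carbon C3, and H3 is one of the three hydrogens on C3. C9 bears C4, the imine carbon, which has one hydrogen of its own and a double bond to N1. N1 carries a pyridine ring, joined through the ring carbon para to the pyridine nitrogen, and has no hydrogen in the reactant. Which bonds change? H3-C3 breaks and H3-N1 forms. C5-C9 drops to a single bond, and C4-N1 drops to a single bond. C3-C5 rises to a double bond, and C9-C4 rises to a double bond. What is new in the product, `[CH2:3]=[C:5]1CCC/[C:9]1=[CH:4]/[NH:1]c1ccncc1`? Two exocyclic double bonds stand on neighbouring ring carbons, and N1 now bears the former H3. Barriers from the reactant at its lowest located minimum, in electronic energy, in the gas phase, on geometries optimised at B3LYP-D3(BJ)/def2-SVP. From B3LYP-D3(BJ)/def2-SVP to B3LYP-D3(BJ)/def2-TZVP this step's barrier goes from 25.5 kcal/mol to 27.2 kcal/mol: by +1.7 kcal/mol. That move has a median of +1.8 kcal/mol in its class (193 steps computed alike) and runs from +1.5 kcal/mol to +2.7 kcal/mol in eight of ten: this step lies inside that span. Take the barrier at B3LYP-D3(BJ)/def2-SVP of a next step computed alike and add the median of its class; the barrier at B3LYP-D3(BJ)/def2-TZVP should lie within 0.9 kcal/mol of that: in the class itself that held for eight of ten or more of the steps. With no median added, this step's two barriers, 25.5 kcal/mol and 27.2 kcal/mol, are 1.7 kcal/mol apart; after the median is added the sum, 27.3 kcal/mol, stands 0.1 kcal/mol away, within the allowance. This step belongs to the 193 steps counted.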